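The bonds to be made can be read from the labels in `O=[N+]([O-])c1cccc([C:5]([CH:10]=[C:1]=[O:2])=[O:6])c1.C[C:7]#[CH:9]>>C[c:7]1[c:1](=[O:2])[cH:10][c:5](-c2cccc([N+](=O)[O-])c2)[o:6][cH:9]1`: O6-C9 and C1-C7 form. On the left, C5 bears the aryl ring with its nitro group and a double bond to O6, and the chain runs on through C10 to C1, which carries O2. In the partner, C7 bears the methyl group and is triply bonded to C9. On the right, C1, C10, C5, O6, C9 and C7 make up a six-membered ring. The drawing also asks for changes inside the old skeleton: C5-C10 rises to a double bond, O6-C5 drops to a single bond and C10-C1 drops to a single bond, while C9-C7, a triple bond on the left, is a double bond in the ring. As drawn, from left to right, this step is a [4+2] cycloaddition of an alpha-oxoketene with an alkyne to a 4H-pyran-4-one.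

The saddle point and the minima on both sides were optimised at B3LYP-D3(BJ)/def2-SVP, and every other level here is a single point on those geometries. How high is this saddle point? How far does the number differ when the same structures are taken to other levels? And what becomes of the reaction energy? Barriers are counted from the separated molecules; unless something else is named they are given in electronic energy, in the gas phase, at B3LYP-D3(BJ)/def2-SVP.

The shifts come ahead of the barriers, each counted from the geometry's own level. Begin with a change of basis set. Going from B3LYP-D3(BJ)/def2-SVP to B3LYP-D3(BJ)/def2-TZVP//B3LYP-D3(BJ)/def2-SVP, in electronic energy in the gas phase, raises the barrier, counted from the separated molecules, by 3.7 kcal/mol. The next single point uses another basis set again. Going from B3LYP-D3(BJ)/def2-SVP to B3LYP/6-31G(d)//B3LYP-D3(BJ)/def2-SVP, in electronic energy in the gas phase, raises the barrier, counted from the separated molecules, by 4.2 kcal/mol (this shift includes the effect of dropping the dispersion correction). Two levels keep the basis set of the geometry and carry other functionals. For the first of them, going from B3LYP-D3(BJ)/def2-SVP to PBE0-D3(BJ)/def2-SVP//B3LYP-D3(BJ)/def2-SVP, in electronic energy in the gas phase, moves the barrier, counted from the separated molecules, by 0.5 kcal/mol, which counts as about the same. For the second, going from B3LYP-D3(BJ)/def2-SVP to ωB97X-D/def2-SVP//B3LYP-D3(BJ)/def2-SVP, in electronic energy in the gas phase, raises the barrier, counted from the separated molecules, by 5.6 kcal/mol. The last level differs in functional and basis set alike. Going from B3LYP-D3(BJ)/def2-SVP to M06-2X/6-311+G(d,p)//B3LYP-D3(BJ)/def2-SVP, in electronic energy in the gas phase, raises the barrier, counted from the separated molecules, by 8.0 kcal/mol.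

Now the barriers themselves, in the same order. The reference is a barrier in electronic energy above the separated molecules at B3LYP-D3(BJ)/def2-SVP in the gas phase that comes to 16.2 kcal/mol. The change of basis set gives a barrier in electronic energy above the separated molecules at B3LYP-D3(BJ)/def2-TZVP//B3LYP-D3(BJ)/def2-SVP in the gas phase that comes to 19.9 kcal/mol. Next stands a barrier in electronic energy above the separated molecules at B3LYP/6-31G(d)//B3LYP-D3(BJ)/def2-SVP in the gas phase that comes to 20.4 kcal/mol. The calculation then has a barrier in electronic energy above the separated molecules at PBE0-D3(BJ)/def2-SVP//B3LYP-D3(BJ)/def2-SVP in the gas phase that comes to 15.7 kcal/mol. Beside it stands a barrier in electronic energy above the separated molecules at ωB97X-D/def2-SVP//B3LYP-D3(BJ)/def2-SVP in the gas phase that comes to 21.8 kcal/mol. The series closes with a barrier in electronic energy above the separated molecules at M06-2X/6-311+G(d,p)//B3LYP-D3(BJ)/def2-SVP in the gas phase that comes to 24.2 kcal/mol.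

The other end of the path is the ring `Cc1coc(-c2cccc([N+](=O)[O-])c2)cc1=O`, and the same levels can be asked about it. The geometry's own level gives a reaction energy in electronic energy between the separate, relaxed molecules of the two sides at B3LYP-D3(BJ)/def2-SVP in the gas phase that comes to -62.0 kcal/mol. The next entry in the order is a reaction energy in electronic energy between the separate, relaxed molecules of the two sides at B3LYP-D3(BJ)/def2-TZVP//B3LYP-D3(BJ)/def2-SVP in the gas phase that comes to -54.2 kcal/mol. Then comes a reaction energy in electronic energy between the separate, relaxed molecules of the two sides at B3LYP/6-31G(d)//B3LYP-D3(BJ)/def2-SVP in the gas phase that comes to -57.2 kcal/mol. The two levels on the geometry's basis set give a reaction energy in electronic energy between the separate, relaxed molecules of the two sides at PBE0-D3(BJ)/def2-SVP//B3LYP-D3(BJ)/def2-SVP in the gas phase that comes to -69.4 kcal/mol and a reaction energy in electronic energy between the separate, relaxed molecules of the two sides at ωB97X-D/def2-SVP//B3LYP-D3(BJ)/def2-SVP in the gas phase that comes to -63.2 kcal/mol. The series ends with a reaction energy in electronic energy between the separate, relaxed molecules of the two sides at M06-2X/6-311+G(d,p)//B3LYP-D3(BJ)/def2-SVP in the gas phase that comes to -55.2 kcal/mol.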